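`Br[C:3]#[N+:2][O-:6].CC(=O)O[CH:8]=[C:7](C)C`

Look at the ring of five reacting atoms that the saddle point holds: C3, N2 and O6 from one molecule, C7 and C8 from the other. You can read every one of them off the drawn structures. The three-atom partner is `Br[C:3]#[N+:2][O-:6]`, with bromine on C3, a formal positive charge on N2 and a formal negative charge on O6. The two-atom partner is `CC(=O)O[CH:8]=[C:7](C)C`, where C8 bears the acetoxy group and one hydrogen, and C7 bears two methyl groups.

What has to happen? Two bonds form, C3-C8 and O6-C7. Inside the three-atom partner, C3-N2 drops to a double bond. In the alkene, C8-C7 drops to a single bond. The outcome is `CC(=O)O[C@H:8]1[C:3](Br)=[N:2][O:6][C:7]1(C)C`, where bromine still stands on C3, and both formal charges are gone.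

Now you need an energy, and an energy always belongs to some level. The convention is this: what follows is electronic energy at B3LYP-D3(BJ)/def2-SVP in the gas phase wherever nothing else is named, with each barrier counted from the separated molecules. The saddle point and the minima on both sides were optimised there, and every other level named below is a single point on those same structures.

How high is the climb at the geometry's own level? The calculation finds a 6.6 kcal/mol barrier in electronic energy above the separated molecules at B3LYP-D3(BJ)/def2-SVP in the gas phase. And what comes back once the ring is closed? The product side gives a -51.2 kcal/mol reaction energy in electronic energy between the separate, relaxed molecules of the two sides at B3LYP-D3(BJ)/def2-SVP in the gas phase.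

Here is what stays open, and you may hold it as questions. What does the same saddle point cost at the other levels? Which way does each shift point, and by how much?

Take the basis set before anything else. The single points yield an 8.8 kcal/mol barrier in electronic energy above the separated molecules at B3LYP-D3(BJ)/def2-TZVP//B3LYP-D3(BJ)/def2-SVP in the gas phase. As for the shift, set against B3LYP-D3(BJ)/def2-SVP, B3LYP-D3(BJ)/def2-TZVP//B3LYP-D3(BJ)/def2-SVP raises the barrier, counted from the separated molecules, by 2.2 kcal/mol, both in electronic energy in the gas phase. The reaction energy here is a -48.1 kcal/mol reaction energy in electronic energy between the separate, relaxed molecules of the two sides at B3LYP-D3(BJ)/def2-TZVP//B3LYP-D3(BJ)/def2-SVP in the gas phase.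

Next comes a level with another name altogether. You now read a 10.9 kcal/mol barrier in electronic energy above the separated molecules at M06-2X/6-31G(d)//B3LYP-D3(BJ)/def2-SVP in the gas phase. In comparison, set against B3LYP-D3(BJ)/def2-SVP, M06-2X/6-31G(d)//B3LYP-D3(BJ)/def2-SVP raises the barrier, counted from the separated molecules, by 4.3 kcal/mol, both in electronic energy in the gas phase. For the ring closure as a whole this level has a -63.1 kcal/mol reaction energy in electronic energy between the separate, relaxed molecules of the two sides at M06-2X/6-31G(d)//B3LYP-D3(BJ)/def2-SVP in the gas phase.

One level remains. What does it make of the reaction energy? It returns a -56.8 kcal/mol reaction energy in electronic energy between the separate, relaxed molecules of the two sides at ωB97X-D/def2-SVP//B3LYP-D3(BJ)/def2-SVP in the gas phase. For the climb it has an 11.9 kcal/mol barrier in electronic energy above the separated molecules at ωB97X-D/def2-SVP//B3LYP-D3(BJ)/def2-SVP in the gas phase. And the shift: set against B3LYP-D3(BJ)/def2-SVP, ωB97X-D/def2-SVP//B3LYP-D3(BJ)/def2-SVP raises the barrier, counted from the separated molecules, by 5.3 kcal/mol, both in electronic energy in the gas phase. Outside that comparison, ωB97M-V/def2-TZVP, which benchmarks usually find more accurate, gives this step a reaction energy of -59.7 kcal/mol on the same geometries.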